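Start with what the drawing actually commits to: `C1CC1[CH:2]=[O+:8][BH3-:7]>>C1CC1[CH2:2][O:8][BH2:7]`. The reactant carries a three-membered carbon ring. That ring is attached to C2, which also holds one hydrogen and is drawn double-bonded to O8. O8 bears a positive formal charge and links C2 to B7, which bears a negative formal charge and holds three hydrogens, H7 among them. On the right, C2 holds two hydrogens, B7 holds two, and neither O8 nor B7 is drawn with a charge. Two changes can be read straight from this: H7-C2 forms and B7-H7 breaks. C2-O8 drops to a single bond.

The step drawn here, read from left to right, is a hydride shift from boron to carbon in the Lewis adduct of a borane and a carbonyl compound.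

A sceptic wants three things settled here. How high is the saddle point between these two structures? From which starting point is that height counted? What happens to the height when the level of theory is changed?

A number means nothing until its terms are fixed: energies are given in electronic energy at ωB97M-V/def2-TZVP//B3LYP-D3(BJ)/def2-SVP in the gas phase, unless something else is named, and a barrier is counted from the reactant at its lowest located minimum. With those terms in place, the calculation finds a barrier of 14.5 kcal/mol in electronic energy above the reactant at its lowest located minimum at ωB97M-V/def2-TZVP//B3LYP-D3(BJ)/def2-SVP in the gas phase.

Is that the one possible count? The left side of the drawing is one molecule, so there are no separated partners to count from. The path, though, has a minimum at its reactant end, and that minimum is a starting point of its own. Counted from there, the step has a barrier of 14.2 kcal/mol in electronic energy above the minimum at the reactant end of the path at ωB97M-V/def2-TZVP//B3LYP-D3(BJ)/def2-SVP in the gas phase.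

Next comes the test of the level, with the structures left alone. What does each level give? Keeping the structures of the saddle point and of the minima on both sides as B3LYP-D3(BJ)/def2-SVP gave them, the barrier in electronic energy above the reactant at its lowest located minimum in the gas phase is 16.5 kcal/mol at B3LYP-D3(BJ)/def2-SVP, 16.6 kcal/mol at B3LYP/6-31G(d), 15.7 kcal/mol at M06-2X/6-31G(d), 14.7 kcal/mol at ωB97X-D/6-311+G(d,p) and 14.5 kcal/mol at ωB97M-V/def2-TZVP.

Each of these can also be held against the level that supplied the structures. What does that comparison say, case by case? For the nearest case, set against B3LYP-D3(BJ)/def2-SVP, B3LYP/6-31G(d)//B3LYP-D3(BJ)/def2-SVP moves the barrier, counted from the reactant at its lowest located minimum, by 0.1 kcal/mol, which counts as about the same, both in electronic energy in the gas phase. For the next, set against B3LYP-D3(BJ)/def2-SVP, M06-2X/6-31G(d)//B3LYP-D3(BJ)/def2-SVP moves the barrier, counted from the reactant at its lowest located minimum, by 0.8 kcal/mol, which counts as about the same, both in electronic energy in the gas phase. For the third, set against B3LYP-D3(BJ)/def2-SVP, ωB97X-D/6-311+G(d,p)//B3LYP-D3(BJ)/def2-SVP lowers the barrier, counted from the reactant at its lowest located minimum, by 1.8 kcal/mol, both in electronic energy in the gas phase.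

One question remains: where does the step lead, once H7 has reached C2?

The path ends with a reaction energy of -33.1 kcal/mol in electronic energy between the minima at the two ends of the path at B3LYP-D3(BJ)/def2-SVP in the gas phase.

The step has a reaction energy of -33.9 kcal/mol in electronic energy between the minima at the two ends of the path at ωB97M-V/def2-TZVP//B3LYP-D3(BJ)/def2-SVP in the gas phase.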